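How high is the barrier for the step drawn here? The step reads `[Ni:1](<-[P:6](C1CCCCC1)(C1CCCCC1)C1CCCCC1)([Cl:4])[CH2:3][CH2:5]c1cc(n(c1Br)C)-c1oc(nn1)-c1ccc(cc1)N>>[NiH:1]<-1(<-[CH2:3]=[CH:5]1c1c(Br)n(C)c(-c2nnc(-c3ccc(N)cc3)o2)c1)([Cl:4])<-[P:6](C1CCCCC1)(C1CCCCC1)C1CCCCC1`. What happens here is the loss of a beta hydrogen from a nickel alkyl to the metal. The alkyl chain on Ni1 runs through C3 to C5, and C5 carries a pyrrole ring with bromine and a methyl group on its nitrogen; that ring bears an oxadiazole, which in turn bears an aminophenyl group. A neural network potential named OrbMol v2 provided energies and coordinates. At the start Ni1 holds tricyclohexylphosphine and chloride. In the drawing Ni1-H5 forms, and C5-H5 breaks; C5 joins Ni1 as part of the bound alkene. At the start H5 and C5 are held by Ni1 in an agostic contact that is not drawn.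

The forecaster had the structures, the type of step, the method and a remark on the start, but no number. The forecaster took the start for a square-planar, neutral nickel alkyl whose remaining site was filled by a strong side-on contact from the C5-H5 bond, with H5 already near Ni1 and little motion left before an early-looking saddle point. It judged that H5 would slide from C5 onto Ni1 while C5-C3 shortened, and that the incoming hydride would sit opposite the chloride without strain, a far better place than opposite the phosphine. The strongly donating phosphine, it reasoned, would keep the metal electron-rich enough to accept H5 and to give electrons back to the alkene. The bromopyrrole ring on C5, which the forecaster took for electron-poor (probably mistakenly, as pyrrole is an electron-rich ring), seemed likely to ease the cleavage of C5-H5 and to stabilise the alkene through conjugation, although the ring and its neighbouring bromine might crowd the side-on alkene and twist it out of full conjugation, while the oxadiazole and aniline arm was thought too remote to matter. Nickel-hydrogen and nickel-alkene bonds together seemed unlikely to repay the lost carbon-hydrogen and nickel-carbon bonds, so the forecaster took the step to be mildly uphill from the agostic minimum, with the saddle point only a little above the product.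

OrbMol v2 approximates ωB97M-V/def2-TZVPD, and a small network taught at this level on similar steps corrected its electronic energies. All three points were computed with paired spins, as a singlet. The measure is gas-phase electronic energy, from the starting form, if nothing else is said. The calculation yields a saddle point 1.0 kcal/mol above the start in electronic energy. A single initial conformer lies behind the barrier. It also gives a free energy barrier of 1.0 kcal/mol at 298 K and one atmosphere (low modes treated after Grimme). The thermal terms were taken from the uncorrected potential. The step ends 3.3 kcal/mol below its start in electronic energy. In free energy at 298 K the end lies at -2.6 kcal/mol against the start. The electronic energies contain no zero-point energy, while a hydrogen moves in this step. The forward barrier stays below one kcal/mol once zero-point energy is added. One barrier of the step, forward or back, is near the error of the method.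

The bond lengths trace the transfer of H5. C5-H5 is 1.25 Å in the starting form, and Ni1-C5 is 2.10 Å in the starting form. In the starting form the angle C5-H5-Ni1 measures 94°. Ni1-H5 goes from 1.60 Å in the starting form to 1.44 Å at the top of the barrier and to 1.45 Å in the final form. No length is given for C5-H5 at the saddle, where the method is less sure. In the starting form Ni1-C3 is 1.89 Å, at the top of the barrier 2.00 Å. Ni1-P6 reads 2.21 Å at the top of the barrier, against 2.27 Å in the starting form and 2.14 Å in the final form. Ni1-Cl4 moves from 2.18 Å through 2.23 Å at the top of the barrier to 2.26 Å. In the starting form C3-C5 is 1.47 Å, at the top of the barrier 1.40 Å, in the final form 1.36 Å. On Ni1, C3 lies opposite P6 at the start and the former H5 opposite Cl4 at the end; rearranged forms were not examined.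

The forecast can now be read against these results. For the barrier in electronic energy the guess stood at 7.0 kcal/mol, 6.0 kcal/mol too high. On end minus start in electronic energy the forecaster gave 4.0 kcal/mol, which is 7.3 kcal/mol too high. For Ni1-H5 at the transition state the forecast came to 1.46 Å, 0.02 Å too long.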